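The benzyl member is `[N-:5]=[N+:1]=[O:9].c1ccc(CC[C:4]#[CH:3])cc1>>c1ccc(CC[c:4]2[n:5][n:1][o:9][cH:3]2)cc1`, and the 3,5-difluorophenyl member is `[N-:5]=[N+:1]=[O:9].Fc1cc(F)cc(C[C:4]#[CH:3])c1>>Fc1cc(F)cc(C[c:4]2[n:5][n:1][o:9][cH:3]2)c1`.

The pair shown is made of two reactions of a single class: each time, from left to right as drawn, a 1,3-dipolar cycloaddition of nitrous oxide to an alkyne.

The single change between the two structures is one group: in the benzyl member the methylene carbon on C4 carries a benzyl group, and in the 3,5-difluorophenyl member the same methylene carbon carries a 3,5-difluorophenyl group. On the left-hand side of each reaction stand two molecules: nitrous oxide, drawn as the chain N5-N1-O9 with a negative formal charge on N5 and a positive one on N1, and a terminal alkyne with the triple bond C3-C4, where C3 bears hydrogen and C4 bears the methylene carbon. On the right-hand side stands one molecule, with a five-membered ring of C3, C4, N5, N1 and O9 that is free of formal charges. The right-hand side has two bonds that the left-hand side lacks: O9-C3 and N5-C4 close the ring. Gone are the triple bond C3-C4 and the double bonds O9-N1 and N1-N5, each of which stands as a ring bond on the right-hand side. On both sides the changed group is attached to the methylene carbon, and that carbon is attached to C4. So the group sits not on an atom whose bonds change, but on a neighbour of one.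

A reaction energy is, for both members, the difference between the separate, relaxed molecules of the two sides, left-hand side subtracted from right-hand side; neither kind of energy has structures of its own: structures and harmonic frequencies are those of B3LYP-D3(BJ)/def2-SVP; two reaction energies within 1.0 kcal/mol of each other are too close to call; otherwise the more negative one is named as the lower; neither the level nor the medium changes: each number is a reaction energy at B3LYP-D3(BJ)/def2-SVP in the gas phase; in the free energies the temperature is 298.15 K and each molecule is an ideal gas at 1 atm; where two molecules become one, the free motion of two is traded for vibration in one, and the entropy so lost puts the reaction energy in free energy above the electronic one.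

For the reaction energy in electronic energy the calculation returns -46.0 kcal/mol for the benzyl member and -44.7 kcal/mol for the 3,5-difluorophenyl member; the two differ by 1.3 kcal/mol, with the benzyl member the lower.

Taken in free energy, the reaction energy is -31.3 kcal/mol in the benzyl member's case and -30.1 kcal/mol in the 3,5-difluorophenyl member's, so that the benzyl member lies 1.2 kcal/mol lower.

The difference, the 3,5-difluorophenyl member's reaction energy less the benzyl member's, is what a formal exchange would cost or give: the 3,5-difluorophenyl member's reaction forwards together with the benzyl member's backwards.

On going from electronic energy to free energy the reaction energy of the benzyl member shifts by +14.7 kcal/mol, the one of the 3,5-difluorophenyl member by +14.6 kcal/mol; the difference reads +1.3 kcal/mol in electronic energy and +1.2 kcal/mol in free energy and so changes by 0.1 kcal/mol.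

For 30 counted pairs from 31 reactions of the class, by size, reaction energies shift by 14.7 kcal/mol in the median and differences change by 0.3 kcal/mol; eight in ten differences change by no more than 0.6 kcal/mol; a lower member can be named in electronic energy in 13 pairs: in free energy the same member is lower in 12, the other in none, and the call is too close in 1; this pair is one of the pairs counted for the class.

Given a further pair from this class, the difference in electronic energy is kept as the estimate in free energy, with 0.6 kcal/mol either way covering eight cases out of ten; in 12 of the 13 ranked pairs the lower member stays the same; a difference changes by 0.3 kcal/mol in the median, a reaction energy on its own shifts by 14.7 kcal/mol: at least twice as much; whether the harmonic treatment is right in itself, these counts do not say.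

For this pair the rule is off by 0.1 kcal/mol, a miss within the 0.6 kcal/mol that covers eight pairs in ten; and the benzyl member keeps the lower reaction energy from electronic energy to free energy.

How often such an estimate holds was counted on some computed cases of the class; for further cases it may hold less often.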